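`CO[B:3](OC)[CH2:6]/[CH:8]=[CH:9]/C(F)F`

Look at the structures. B3 carries two methoxy groups and sits on C6, a methylene end. C6 is joined to C8, and C8 is double-bonded to C9, which carries the difluoromethyl group. You can read the whole step as drawn: `CO[B:3](OC)[CH2:6]/[CH:8]=[CH:9]/C(F)F>>CO[B:3](OC)[C@H:9](C(F)F)[CH:8]=[CH2:6]`.

As drawn, from left to right, this step is a 1,3-borotropic shift of an allylboron compound.

Which bonds change? B3-C9 forms and B3-C6 breaks, while C6-C8 rises to a double bond and C8-C9 drops to a single bond.

How high should the climb be? The forecaster reasoned that the two methoxy groups would donate lone-pair density into the empty p orbital on boron and blunt its Lewis acidity. It reasoned that the difluoromethyl group would make C9 a poorer donor toward boron and raise the barrier slightly.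

And where should the step end? The forecaster thought that the bond from boron to the more substituted carbon would give the product some stabilization, but it had the rule backwards: boron generally prefers the less substituted carbon. It judged that the loss of alkene substitution would weigh heavier, with the terminal alkene of the product less stable than the internal alkene of the reactant. The step should therefore run uphill.

Now you need numbers. Unless something else is named, an energy here is an electronic energy at ωB97M-V/def2-TZVP on geometries from B3LYP-D3(BJ)/def2-SVP in the gas phase, and a barrier is counted from the minimum at the reactant end of the path. The step has to clear a barrier in electronic energy above the minimum at the reactant end of the path at ωB97M-V/def2-TZVP//B3LYP-D3(BJ)/def2-SVP in the gas phase that comes to 39.5 kcal/mol. On the height of this saddle point: the blind forecast of 28.0 kcal/mol for the barrier in electronic energy above the minimum at the reactant end of the path at ωB97M-V/def2-TZVP//B3LYP-D3(BJ)/def2-SVP in the gas phase lies 11.5 kcal/mol under the calculated value.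

What else can you quote for the very same saddle point? Start from that bare electronic energy and move along the kinds of energy. Next in line is a barrier in electronic energy with zero-point energy above the minimum at the reactant end of the path at ωB97M-V/def2-TZVP//B3LYP-D3(BJ)/def2-SVP in the gas phase that comes to 38.5 kcal/mol. Then comes a barrier in enthalpy above the minimum at the reactant end of the path at ωB97M-V/def2-TZVP//B3LYP-D3(BJ)/def2-SVP in the gas phase that comes to 37.9 kcal/mol.

The free energy of activation is the difference in free energy between the saddle point and the minimum it starts from, with the motions of the molecule counted in at a given temperature and pressure.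

For this step you find a barrier in free energy (harmonic, 1 atm) above the minimum at the reactant end of the path at ωB97M-V/def2-TZVP//B3LYP-D3(BJ)/def2-SVP in the gas phase that comes to 40.6 kcal/mol. A second treatment of the low modes gives a barrier in free energy (low modes after Grimme, 1 atm) above the minimum at the reactant end of the path at ωB97M-V/def2-TZVP//B3LYP-D3(BJ)/def2-SVP in the gas phase that comes to 39.7 kcal/mol. Switch the standard state and you read a barrier in free energy (harmonic, 1 M) above the minimum at the reactant end of the path at ωB97M-V/def2-TZVP//B3LYP-D3(BJ)/def2-SVP in the gas phase that comes to 40.6 kcal/mol. On the low-mode side the switch yields a barrier in free energy (low modes after Grimme, 1 M) above the minimum at the reactant end of the path at ωB97M-V/def2-TZVP//B3LYP-D3(BJ)/def2-SVP in the gas phase that comes to 39.7 kcal/mol.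

And the method? Keeping the structures of the saddle point and of the minima on both sides as B3LYP-D3(BJ)/def2-SVP gave them, the barrier in electronic energy above the minimum at the reactant end of the path in the gas phase is 40.0 kcal/mol at B3LYP-D3(BJ)/def2-SVP, 42.6 kcal/mol at B3LYP/6-31G(d), 38.0 kcal/mol at PBE0-D3(BJ)/def2-TZVP, 40.5 kcal/mol at ωB97X-D/def2-TZVP and 39.5 kcal/mol at ωB97M-V/def2-TZVP. Now take each method in turn against the one that gave the geometries. Set against B3LYP-D3(BJ)/def2-SVP, B3LYP/6-31G(d)//B3LYP-D3(BJ)/def2-SVP raises the barrier, counted from the minimum at the reactant end of the path, by 2.6 kcal/mol, both in electronic energy in the gas phase. Next method: set against B3LYP-D3(BJ)/def2-SVP, PBE0-D3(BJ)/def2-TZVP//B3LYP-D3(BJ)/def2-SVP lowers the barrier, counted from the minimum at the reactant end of the path, by 2.0 kcal/mol, both in electronic energy in the gas phase. One pair remains: set against B3LYP-D3(BJ)/def2-SVP, ωB97X-D/def2-TZVP//B3LYP-D3(BJ)/def2-SVP moves the barrier, counted from the minimum at the reactant end of the path, by 0.5 kcal/mol, which counts as about the same, both in electronic energy in the gas phase.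

Where does the step lead? The path ends with a 0.7 kcal/mol reaction energy in electronic energy between the minima at the two ends of the path at ωB97M-V/def2-TZVP//B3LYP-D3(BJ)/def2-SVP in the gas phase. Beside it stands a -0.1 kcal/mol reaction energy in electronic energy between the minima at the two ends of the path at B3LYP-D3(BJ)/def2-SVP in the gas phase. The blind forecast of 2.0 kcal/mol for the reaction energy in electronic energy between the minima at the two ends of the path at ωB97M-V/def2-TZVP//B3LYP-D3(BJ)/def2-SVP in the gas phase lies 1.3 kcal/mol over the calculated value and counts as a hit.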